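The forecaster could see the structures and the bonds that change. It could also see the level and the medium. It could see no number of the calculation. I start where it started, with the drawing: `FC(F)(F)[C:8]1=[C:9](c2cccc(Cl)c2)[CH2:3][C:6](=[O:1])[CH2:7]1>>[O+:1]#[C-:6].FC(F)(F)[C:8]([C:9](c1cccc(Cl)c1)=[CH2:3])=[CH2:7]`. The step drawn here, read from left to right, is a cheletropic loss of carbon monoxide from a cyclic ketone to a diene.

I read the left side. The ring has five atoms: C6, C3, C9, C8 and C7. C6 carries O1 as a ketone. C3 and C7 are the two methylene ends beside it. C9 bears the aryl ring with its chlorine. C8 bears the trifluoromethyl group. C8 and C9 share the ring double bond. C3 is joined to C9 and C7 to C8, so each methylene end sits between C6 and an alkene carbon.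

Now the right side. C6 and O1 stand alone as carbon monoxide. The other four ring carbons form an open chain that runs C3, C9, C8, C7. The aryl ring stays on C9, and the trifluoromethyl group stays on C8. I commit to the bookkeeping. C3-C6 breaks. C7-C6 breaks. C3-C9 rises to a double bond. C8-C7 rises to a double bond. C9-C8 drops to a single bond.

Now I follow the forecaster. The forecaster reasoned that the step would be demanding, because two strong single bonds would have to stretch before the diene and the carbon-oxygen triple bond were in place. The forecaster thought the aryl ring would ease the climb, since the diene would be conjugated with it. It reasoned that the trifluoromethyl group would help too, by drawing density out of the ring alkene. The forecaster inferred a barrier from these points. The forecaster pictured both breaking bonds as long at the saddle point, because the delocalization in the chain would only become effective once C6 had moved away. The forecaster assumed a length for each of the two. The forecaster concluded that the transition state would be central, since the bonds would be stretched while the triple bond and the new double bonds would still be forming.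

I leave the forecast here and go to the calculation. One convention comes in at this point: what follows is free energy (harmonic, 1 atm) at ωB97M-V/def2-TZVP on geometries from B3LYP-D3(BJ)/def2-SVP in the gas phase wherever nothing else is named, with each barrier counted from the minimum at the reactant end of the path.

How high is the climb? The calculation arrives at a barrier of 53.2 kcal/mol in free energy (harmonic, 1 atm) above the minimum at the reactant end of the path at ωB97M-V/def2-TZVP//B3LYP-D3(BJ)/def2-SVP in the gas phase. The blind forecast of 42.0 kcal/mol for the barrier in free energy (harmonic, 1 atm) above the minimum at the reactant end of the path at ωB97M-V/def2-TZVP//B3LYP-D3(BJ)/def2-SVP in the gas phase lies 11.2 kcal/mol under the calculated value. For the whole step I note a reaction energy of 16.4 kcal/mol in free energy (harmonic, 1 atm) between the minima at the two ends of the path at ωB97M-V/def2-TZVP//B3LYP-D3(BJ)/def2-SVP in the gas phase.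

Now the saddle point itself. The computed structure has a single imaginary frequency of 488i cm-1. Of the stretching of the two breaking bonds in the imaginary mode, C3-C6 makes up 50%.

I take the two breaking bonds one at a time. The computed ring has C3-C6 at 1.53 Å at the reactant end of the path. The optimised saddle point has C3-C6 at 2.13 Å at the transition state. The forecast of 2.28 Å for C3-C6 is 0.15 Å longer than the calculated value and counts as a hit.

On to the other side of the ring. Here the computed ring has C7-C6 at 1.53 Å at the reactant end of the path. At the saddle point the optimised structure has C7-C6 at 2.12 Å at the transition state. The forecast of 2.18 Å for C7-C6 is 0.06 Å longer than the calculated value and counts as a hit.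

How far have the bonds come? One more convention is needed for that. By bond order is meant the Wiberg bond order in the IAO basis, by charge the IAO charge, at B3LYP-D3(BJ)/def2-SVP. The breaking pair shows a C3-C6 bond order of 0.40 at the transition state beside a C7-C6 bond order of 0.40. The chain shows a C3-C9 bond order of 1.41, a C8-C7 bond order of 1.41 and a C9-C8 bond order of 1.34. The carbon-oxygen bond comes next, with a C6-O1 bond order of 2.28.

I check the carbon that leaves. The computed ring has C6 with a charge of 0.39 e at the reactant end of the path. The saddle point has C6 with a charge of 0.22 e at the transition state.

Now the timing. Along the path C3-C6 and C7-C6 change together, and along the path the bonds change in one stage. The step shows a synchronicity of 0.99 at the transition state. C3-C6 has covered 59% of the way to its product bond order at the transition state. C7-C6 has covered 58% of the way to its product bond order. The blind forecast that the transition state would be central holds: this is a central transition state.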